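`C[c:7]1[n:2][n:10][cH:5][n:4][n:9]1.C[Si](C)(C)C[C:6]#[CH:8]>>C[Si](C)(C)C[C:6]1=[CH:8][C@@H:5]2[N:10]=[N:2][C@@:7]1(C)[N:9]=[N:4]2`

`C[c:7]1[n:2][n:10][cH:5][n:4][n:9]1.CC(C)(C)[C:6]#[CH:8]>>CC(C)(C)[C:6]1=[CH:8][C@@H:5]2[N:10]=[N:2][C@@:7]1(C)[N:9]=[N:4]2`

The two reactions shown share their class: either one, taken from left to right as drawn, is a Diels-Alder reaction of an azine with an alkyne.

The single change between the two: the group on C6, a (trimethylsilyl)methyl group in the (trimethylsilyl)methyl member and a tert-butyl group in the tert-butyl member. Both left-hand sides pair a methyl tetrazine, a six-membered ring of four nitrogens and two carbons, with a terminal alkyne. In the ring, C7 carries the methyl group and C5 a hydrogen; in the alkyne, C6 carries the varied group and C8 a hydrogen. Each right-hand side is one molecule, a bicycle with C5 and C7 as its bridgeheads. The new bonds are the same in both members: C7-C6 and C5-C8. No atom leaves, and no pair of bonded atoms comes apart. C6-C8 is a triple bond on the left and a double bond on the right. C7-N2, C7-N9, N4-C5 and N10-C5 each drops to a single bond, and N2-N10 and N9-N4 each rises to a double bond. On both sides the varied group sits directly on C6, an atom whose bonds change. The tert-butyl member attaches it through a quaternary carbon. The (trimethylsilyl)methyl member attaches it through a methylene carbon, with silicon one atom out from there.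

The structures of reactants and products were optimised once, at B3LYP-D3(BJ)/def2-SVP, and both levels use them; two reaction energies within 1.0 kcal/mol of each other are too close to call; otherwise the more negative one is named as the lower; the reaction energies compared are electronic ones, for the gas phase; right-hand side less left-hand side, taken between the separate, relaxed molecules of the two sides: that is either member's reaction energy.

The reaction energies at B3LYP-D3(BJ)/def2-SVP are -40.1 kcal/mol (the (trimethylsilyl)methyl member) and -36.0 kcal/mol (the tert-butyl member), so that the (trimethylsilyl)methyl member lies 4.1 kcal/mol lower.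

The (trimethylsilyl)methyl member has a reaction energy of -34.2 kcal/mol at B3LYP-D3(BJ)/def2-TZVP, the tert-butyl member one of -30.3 kcal/mol; the difference comes to 3.9 kcal/mol, and the lower value belongs to the (trimethylsilyl)methyl member.

The tert-butyl member's reaction energy less the (trimethylsilyl)methyl member's equals the energy of an exchange on paper, in which the tert-butyl member's reaction runs forwards and the (trimethylsilyl)methyl member's backwards.

Putting B3LYP-D3(BJ)/def2-TZVP in place of B3LYP-D3(BJ)/def2-SVP shifts the (trimethylsilyl)methyl member's reaction energy by +5.9 kcal/mol and the tert-butyl member's by +5.7 kcal/mol; with its sign, the difference is +4.1 kcal/mol before and +3.9 kcal/mol after the change, 0.2 kcal/mol apart.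

For this class the count runs over 100 pairs, which draw on 84 reactions: the median sizes are 4.9 kcal/mol for the shift of a reaction energy and 0.6 kcal/mol for the change of a difference; in eight pairs out of ten the change stays at 1.0 kcal/mol or less; for the 82 pairs that can be ranked at B3LYP-D3(BJ)/def2-SVP, the ranking at B3LYP-D3(BJ)/def2-TZVP is the same in 77, reversed in none and too close to call in 5; the pairs counted for the class include this pair.

If a pair is a new one of this class, carry the difference at B3LYP-D3(BJ)/def2-SVP over unchanged; eight times out of ten the difference at B3LYP-D3(BJ)/def2-TZVP lies within 1.0 kcal/mol of that; of the 82 ranked pairs the ranking survives in 77; single reaction energies are shifted at least twice as much, 4.9 kcal/mol against 0.6 kcal/mol in the median; whether either level is right in itself, these counts do not say.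

For this pair the rule is off by 0.2 kcal/mol, a miss within the 1.0 kcal/mol that covers eight pairs in ten; the ranking is the same both times: the (trimethylsilyl)methyl member lies lower at B3LYP-D3(BJ)/def2-SVP and at B3LYP-D3(BJ)/def2-TZVP.

How often such an estimate holds was counted on some computed cases of the class; for further cases it may hold less often.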